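Which bonds have to be made and which broken in `O=[C:5]1[CH:9]=[C:3](C2OCCO2)[C@@H:2]1Cl>>O=[C:5]=[CH:9]/[C:3](C1OCCO1)=[CH:2]\Cl`? Read the labels first. C2 carries the chlorine, C3 carries the dioxolane ring, C5 carries the oxygen, and C5, C9, C3 and C2 make up a four-membered ring. C5-C2 breaks, and the ring is open. C5-C9 rises to a double bond, C3-C2 rises to a double bond, and C9-C3 drops to a single bond. Nothing forms between atoms that stood apart. The step drawn here, read from left to right, is an electrocyclic ring opening of a cyclobutenone to a vinylketene.

Before any number is trusted for this step, what has to be known? To begin with, where the structures come from: the saddle point and the minima on both sides were optimised at B3LYP-D3(BJ)/def2-SVP, in the gas phase, and every other level here is a single point on those geometries. Two questions then stay open. How far does the barrier differ from one level to the next? And how far does the reaction energy differ? One convention has to stand in place: barriers are counted from the reactant at its lowest located minimum; unless something else is named they are given in electronic energy, in the gas phase, at B3LYP-D3(BJ)/def2-SVP.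

Take the levels name by name, one basis set after another. Going from B3LYP-D3(BJ)/def2-SVP to M06-2X/6-31G(d)//B3LYP-D3(BJ)/def2-SVP, in electronic energy in the gas phase, raises the barrier, counted from the reactant at its lowest located minimum, by 2.7 kcal/mol. The next basis set is a separate question and needs its own answer: going from B3LYP-D3(BJ)/def2-SVP to M06-2X/6-311+G(d,p)//B3LYP-D3(BJ)/def2-SVP, in electronic energy in the gas phase, raises the barrier, counted from the reactant at its lowest located minimum, by 2.0 kcal/mol. A third basis set under the same name has to be checked as well: going from B3LYP-D3(BJ)/def2-SVP to M06-2X/def2-TZVP//B3LYP-D3(BJ)/def2-SVP, in electronic energy in the gas phase, raises the barrier, counted from the reactant at its lowest located minimum, by 1.3 kcal/mol. Now the other name, where two basis sets remain to be examined. Going from B3LYP-D3(BJ)/def2-SVP to PBE0-D3(BJ)/def2-SVP//B3LYP-D3(BJ)/def2-SVP, in electronic energy in the gas phase, raises the barrier, counted from the reactant at its lowest located minimum, by 2.5 kcal/mol. The final check of this kind is its second basis set: going from B3LYP-D3(BJ)/def2-SVP to PBE0-D3(BJ)/def2-TZVP//B3LYP-D3(BJ)/def2-SVP, in electronic energy in the gas phase, moves the barrier, counted from the reactant at its lowest located minimum, by 0.5 kcal/mol, which counts as about the same.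

A shift is a difference, and a difference needs its two ends. What, then, are the barriers themselves, in the same order? The starting end is a barrier in electronic energy above the reactant at its lowest located minimum at B3LYP-D3(BJ)/def2-SVP in the gas phase that comes to 32.5 kcal/mol. The single points open with a barrier in electronic energy above the reactant at its lowest located minimum at M06-2X/6-31G(d)//B3LYP-D3(BJ)/def2-SVP in the gas phase that comes to 35.2 kcal/mol. The next basis set brings a barrier in electronic energy above the reactant at its lowest located minimum at M06-2X/6-311+G(d,p)//B3LYP-D3(BJ)/def2-SVP in the gas phase that comes to 34.4 kcal/mol. The third has a barrier in electronic energy above the reactant at its lowest located minimum at M06-2X/def2-TZVP//B3LYP-D3(BJ)/def2-SVP in the gas phase that comes to 33.7 kcal/mol. The other name begins with a barrier in electronic energy above the reactant at its lowest located minimum at PBE0-D3(BJ)/def2-SVP//B3LYP-D3(BJ)/def2-SVP in the gas phase that comes to 34.9 kcal/mol. Its second basis set gives a barrier in electronic energy above the reactant at its lowest located minimum at PBE0-D3(BJ)/def2-TZVP//B3LYP-D3(BJ)/def2-SVP in the gas phase that comes to 32.9 kcal/mol.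

A barrier speaks of the saddle point alone; the other end of the step needs its own numbers. Where does the open product lie against the ring, level by level? The geometry's own level has a reaction energy in electronic energy between the separate, relaxed molecules of the two sides at B3LYP-D3(BJ)/def2-SVP in the gas phase that comes to -8.8 kcal/mol. Then comes a reaction energy in electronic energy between the separate, relaxed molecules of the two sides at M06-2X/6-31G(d)//B3LYP-D3(BJ)/def2-SVP in the gas phase that comes to -6.4 kcal/mol. The next entry is a reaction energy in electronic energy between the separate, relaxed molecules of the two sides at M06-2X/6-311+G(d,p)//B3LYP-D3(BJ)/def2-SVP in the gas phase that comes to -7.4 kcal/mol. The third basis set under that name brings a reaction energy in electronic energy between the separate, relaxed molecules of the two sides at M06-2X/def2-TZVP//B3LYP-D3(BJ)/def2-SVP in the gas phase that comes to -8.7 kcal/mol. The remaining two are a reaction energy in electronic energy between the separate, relaxed molecules of the two sides at PBE0-D3(BJ)/def2-SVP//B3LYP-D3(BJ)/def2-SVP in the gas phase that comes to -5.1 kcal/mol and a reaction energy in electronic energy between the separate, relaxed molecules of the two sides at PBE0-D3(BJ)/def2-TZVP//B3LYP-D3(BJ)/def2-SVP in the gas phase that comes to -5.9 kcal/mol.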